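The forecaster could see the drawn structures, the list of bonds that change, and the level and medium that were asked about. It could see no energy, no optimised length and no bond order.

What do the structures say? The reactant is `CN(C)[C:4]([O:5][C@H:9](C)[CH:7]=[CH2:2])=[CH2:3]`, the product `CN(C)[C:4](=[O:5])[CH2:3][CH2:2]/[CH:7]=[CH:9]/C`. In the reactant O5 ties C4 to C9, C4 carries the dimethylamino group and a double bond to C3, and C9 carries a methyl group and the vinyl unit made of C7 and C2. C3-C2 forms and O5-C9 breaks. C4-O5 rises to a double bond, as does C9-C7. C3-C4 drops to a single bond, and so does C7-C2. The reacting atoms form a ring of six atoms at the transition state, a chair.

How high should the barrier be? The forecaster reasoned that the dimethylamino group on C4 would push electron density toward O5 and help the oxygen leave C9. It thought that the emerging carbonyl would already be stabilised as part of an amide. The step was expected to release much energy, since the forecaster judged the bonds given up weak and the amide carbonyl and the new carbon-carbon bond strong. From both points the forecaster concluded that the barrier should lie below that of the unsubstituted allyl vinyl ether.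

Where on the path should the saddle point lie, and how long should its partial bonds be? The forecaster inferred from the expected release of energy and the assisted departure of oxygen that the transition state would be early. It expected the forming carbon-carbon contact to be longer than the breaking carbon-oxygen bond. It reasoned, mistakenly, that the early position would keep both partial bonds long, whereas an early position keeps a forming bond long but a breaking bond relatively short.

Now the optimised geometry. The forming bond ends at a C3-C2 distance of 1.55 Å at the product end of the path, and the saddle point shows a C3-C2 distance of 2.43 Å at the transition state. On this contact, the forecast of 2.30 Å for C3-C2 came out 0.13 Å too short, which counts as a hit.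

The breaking bond starts from an O5-C9 distance of 1.44 Å at the reactant end of the path, and the optimised saddle point has an O5-C9 distance of 1.88 Å at the transition state. The forecast of 1.95 Å for O5-C9 came out 0.07 Å too long, which counts as a hit.

How far have the bonds come? A word on terms: by bond order is meant the Wiberg bond order in the IAO basis, by charge the IAO charge, at B3LYP-D3(BJ)/def2-SVP. In these terms C3-C2 has covered 29% of the way to its product bond order at the transition state, and O5-C9 has covered 49% of the way to its product bond order. Between the two, at the transition state, C3-C2 is less advanced than O5-C9. For the pair, on average the two forming and breaking bonds stand at 39% of their change in bond order at the transition state. As to the position of the saddle point, the blind forecast that the transition state would be early holds: the saddle point is early.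

The remaining question is the energy. The convention comes once: what follows is electronic energy at ωB97M-V/def2-TZVP on geometries from B3LYP-D3(BJ)/def2-SVP in the gas phase wherever nothing else is named, with each barrier counted from the minimum at the reactant end of the path. From end to end the calculation finds a reaction energy in electronic energy between the minima at the two ends of the path at ωB97M-V/def2-TZVP//B3LYP-D3(BJ)/def2-SVP in the gas phase that comes to -32.1 kcal/mol. The climb to the chair comes out as a barrier of 23.4 kcal/mol in electronic energy above the minimum at the reactant end of the path at ωB97M-V/def2-TZVP//B3LYP-D3(BJ)/def2-SVP in the gas phase. Against that value, the blind forecast of 22.0 kcal/mol for the barrier in electronic energy above the minimum at the reactant end of the path at ωB97M-V/def2-TZVP//B3LYP-D3(BJ)/def2-SVP in the gas phase came out 1.4 kcal/mol too low, which counts as a hit.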